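Notes to self on this step, as drawn: `[CH:9]#[N+:1][NH-:7].CC(=O)OC[C:2]1=[CH:3]CCC1>>CC(=O)OC[C@@:2]12CCC[C@@H:3]1[NH:7][N:1]=[CH:9]2`. Start with the alkene partner. The double bond C2-C3 lies in a five-membered carbocycle. C2 has no hydrogen of its own and carries a methylene group whose oxygen belongs to an acetate ester, while C3 carries one hydrogen. The ester group therefore stands one carbon away from the reacting atom C2. The other partner is a chain of three heavy atoms, C9, N1 and N7, with one hydrogen on each end atom and nothing else on them. N1 carries the formal positive charge and N7 the formal negative charge.

Reading across the arrow, two bonds form: C9-C2 and N7-C3. C2-C3 drops to a single bond. C9-N1 is drawn triple on the left and double on the right. The product has a new five-membered ring of C2, C9, N1, N7 and C3, which shares C2-C3 with the carbocycle, and the ester arm stays on C2. As drawn, from left to right, this step is a 1,3-dipolar cycloaddition of a nitrile imine to an alkene. At the saddle point, the reacting atoms form a ring of five atoms.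

Open questions: how high is the barrier at the level that produced the structures, and what is the reaction energy there? What do the other levels give for both, and how large is each shift?

The saddle point and the minima on both sides were optimised at B3LYP-D3(BJ)/def2-SVP, and every other level here is a single point on those structures. The level is B3LYP-D3(BJ)/def2-SVP in the gas phase, the energies are given in electronic energy and a barrier is counted from the separated molecules, unless something else is named. The step has a barrier of 3.1 kcal/mol in electronic energy above the separated molecules at B3LYP-D3(BJ)/def2-SVP in the gas phase. For the whole step, the calculation has a -64.6 kcal/mol reaction energy in electronic energy between the separate, relaxed molecules of the two sides at B3LYP-D3(BJ)/def2-SVP in the gas phase.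

Now the single points, in turn. The first one gives the step a barrier of 8.7 kcal/mol in electronic energy above the separated molecules at M06-2X/def2-TZVP//B3LYP-D3(BJ)/def2-SVP in the gas phase. Its value for the whole step is a -65.4 kcal/mol reaction energy in electronic energy between the separate, relaxed molecules of the two sides at M06-2X/def2-TZVP//B3LYP-D3(BJ)/def2-SVP in the gas phase. In electronic energy in the gas phase, the change from B3LYP-D3(BJ)/def2-SVP to M06-2X/def2-TZVP//B3LYP-D3(BJ)/def2-SVP raises the barrier, counted from the separated molecules, by 5.6 kcal/mol.

Then the second single point, where the step has a barrier of 6.9 kcal/mol in electronic energy above the separated molecules at ωB97M-V/def2-TZVP//B3LYP-D3(BJ)/def2-SVP in the gas phase. Its value for the whole step is a -69.0 kcal/mol reaction energy in electronic energy between the separate, relaxed molecules of the two sides at ωB97M-V/def2-TZVP//B3LYP-D3(BJ)/def2-SVP in the gas phase. In electronic energy in the gas phase, the change from B3LYP-D3(BJ)/def2-SVP to ωB97M-V/def2-TZVP//B3LYP-D3(BJ)/def2-SVP raises the barrier, counted from the separated molecules, by 3.8 kcal/mol.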